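`Clc1ccc([C@@H:6]([CH:4]=[CH2:7])[S:5][C:9]#[N:8])cc1>>Clc1ccc(/[CH:6]=[CH:4]/[CH2:7][N:8]=[C:9]=[S:5])cc1`

`C1CCC([C@@H:6]([CH:4]=[CH2:7])[S:5][C:9]#[N:8])C1>>C1CCC(/[CH:6]=[CH:4]/[CH2:7][N:8]=[C:9]=[S:5])C1`

Read from left to right, both reactions drawn here are of one class: each is a [3,3]-sigmatropic rearrangement of an allylic cyanate or thiocyanate to an isocyanate or isothiocyanate.

What stays the same in the two reactions is the reacting skeleton: the 4-chlorophenyl member and the cyclopentyl member each start from an allylic thiocyanate. In each molecule, the stereocentre C6 carries one hydrogen, the sulfur atom S5 and the vinyl carbon C4. C4 is double-bonded to the terminal methylene carbon C7, and S5 is bonded to C9, the carbon of a cyano group whose nitrogen is N8. In the same step, the new bond N8-C7 forms and S5-C6 breaks. C4-C7 drops to a single bond, C6-C4 rises to a double bond, C9-S5 rises to a double bond, and N8-C9 passes from a triple to a double bond. The one group that is changed sits directly on C6, a reacting atom whose bond to S5 breaks: it is a 4-chlorophenyl ring in the 4-chlorophenyl member and a cyclopentyl ring in the cyclopentyl member. Each product is an isothiocyanate, with N8 bonded to the methylene carbon C7 and the changed group on the trans double bond C6-C4.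

A barrier means, for both members, the height above the reactant at its lowest located minimum; both media use one set of geometries, optimised in the gas phase; two barriers that lie 1.0 kcal/mol or less apart count as too close to call; the barriers are given in electronic energy, all of them at B3LYP-D3(BJ)/def2-SVP. In the gas phase, the 4-chlorophenyl member has a barrier of 11.8 kcal/mol and the cyclopentyl member one of 16.3 kcal/mol; the 4-chlorophenyl member's is the lower by 4.5 kcal/mol. For the 4-chlorophenyl member the barrier in a conductor-like polarizable continuum model of toluene is 11.3 kcal/mol, for the cyclopentyl member it is 15.8 kcal/mol; between the two lies a gap of 4.5 kcal/mol, the 4-chlorophenyl member being the lower. The 4-chlorophenyl member's barrier moves by -0.5 kcal/mol from the gas phase to the conductor-like model of toluene, the cyclopentyl member's by -0.5 kcal/mol: taken as the cyclopentyl member's barrier less the 4-chlorophenyl member's, the gap is +4.5 kcal/mol before the change and after, the same to the tenth. With 206 pairs of 148 reactions of this class counted, barriers move by 0.6 kcal/mol in the median, gaps by 0.4 kcal/mol, each taken without its sign; in eight of ten pairs the gap moves by 1.1 kcal/mol at most; of the 141 pairs whose gap is called in the gas phase, the order in the conductor-like model of toluene is the same in 137, the reverse in none and too close to call in 4; the count takes in this pair too. For a further pair of this class, the estimate of the gap in the conductor-like model of toluene is the gap in the gas phase, to within 1.1 kcal/mol in eight cases of ten; a barrier by itself moves by 0.6 kcal/mol in the median, more than a gap (0.4 kcal/mol) but less than twice as far; how true the continuum model is lies outside these numbers. With 0.0 kcal/mol, the move of this pair's gap lies within the allowance of 1.1 kcal/mol; and the order stands: the lower barrier is the 4-chlorophenyl member's in the gas phase and in the conductor-like model of toluene.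

How often such an estimate holds was counted on some computed cases of the class; for further cases it may hold less often.

B3LYP-D3(BJ)/def2-SVP puts the gas-phase barriers too low: on the same geometries ωB97M-V/def2-TZVP gives 22.5 kcal/mol for the 4-chlorophenyl member and 24.8 kcal/mol for the cyclopentyl member.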